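Exam question: which bonds change at the reacting atoms of this step, and what barrier does the step have?

In `C[N-:9][N+:5]#[C:2]C(F)(F)F.CO[C@@H](C)[CH:4]=[O:1]>>CO[C@@H](C)[C@H:4]1[N:9](C)[N:5]=[C:2](C(F)(F)F)[O:1]1`, a trifluoromethyl group sits on C2 and a methyl group on N9, while C4 carries a hydrogen and is joined to a stereocentre that bears a methoxy group, a methyl group and a hydrogen. The step drawn here, read from left to right, is a 1,3-dipolar cycloaddition of a nitrile imine to a carbonyl group.

The nitrile imine is an open chain of three reacting atoms, N9, N5 and C2. N5 carries the formal positive charge and is triple-bonded to C2. N9 carries the formal negative charge and is singly bonded to N5. The other reactant is an aldehyde, and its carbonyl group is made up of C4 and O1, joined by a double bond. Two bonds form between the ends of the chain and the carbonyl group: C2-O1 and N9-C4. C2-N5 drops to a double bond, and O1-C4 drops to a single bond. New in the product is a five-membered ring of O1, C2, N5, N9 and C4, with no formal charge left on either nitrogen. In this ring C2 bears the trifluoromethyl group and N9 its methyl group, while C4 bears its hydrogen and the side chain and is now a stereocentre. The stereocentre next to C4 keeps its drawn configuration, and no bond at it changes.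

Gas phase, electronic energies, barriers from the separated molecules; the geometries come from B3LYP-D3(BJ)/def2-SVP. From B3LYP-D3(BJ)/def2-SVP to ωB97M-V/def2-TZVP this step's barrier goes from 3.5 kcal/mol to 7.6 kcal/mol: by +4.1 kcal/mol. In its class, 39 steps computed alike, the same change comes to +2.4 kcal/mol in the median and to between +1.5 kcal/mol and +4.5 kcal/mol in eight of ten: this step lies inside that span. A next step of this class computed alike: its barrier at B3LYP-D3(BJ)/def2-SVP plus the class's median, give or take 2.1 kcal/mol, is what to expect at ωB97M-V/def2-TZVP: it held in eight of ten or more of these steps. This step's own sum, 5.9 kcal/mol, misses its barrier at ωB97M-V/def2-TZVP by 1.7 kcal/mol: within the allowance; with nothing added the two barriers lie 4.1 kcal/mol apart; this step is itself among the 39 steps counted.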